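`CC[S+:5]([CH2:9][CH3:6])[CH-:4]c1c(F)c(F)c(F)c(F)c1F>>[CH2:6]=[CH2:9].CC[S:5][CH2:4]c1c(F)c(F)c(F)c(F)c1F`

`CC[S+:5]([CH2:9][CH3:6])[CH-:4]c1ccc([N+](=O)[O-])cc1>>[CH2:6]=[CH2:9].CC[S:5][CH2:4]c1ccc([N+](=O)[O-])cc1`

The two reactions drawn here belong to one class: read from left to right, each is an alpha',beta elimination of a free sulfonium ylide over five centres, the ylide carbon taking the beta hydrogen, giving an alkene and a sulfide.

What stays the same in both reactions is everything around the sulfur. S5 bears a positive charge and two ethyl groups, and it is bonded to C4, the ylide carbon, which bears a negative charge and one hydrogen. One ethyl group takes part: C9 is its methylene carbon, bonded to S5, and C6 is its methyl carbon, which carries H6. The other ethyl group stays on S5 with its bonds untouched. The H6-C4 bond forms, the H6-C6 bond breaks, the C9-S5 bond breaks, and C6-C9 rises to a double bond. The one group that is changed is the aryl ring on C4. That puts the changed group directly on a reacting atom, one that gains a bond. The pentafluorophenyl member has fluorine on all five free ring carbons. The 4-nitrophenyl member has four ring hydrogens and a nitro group para to the ring carbon that bears C4. Both reactions give ethene, made of C6 and C9. The other product is a neutral sulfide: S5 keeps its ethyl group and its bond to C4, which now carries two hydrogens and the aryl ring.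

A gap is called only where it is larger than 1.0 kcal/mol; electronic energy and the level B3LYP-D3(BJ)/def2-SVP apply to every barrier here; the energies in both media rest on the geometries optimised in the gas phase; the two barriers have the same kind of zero: the reactant at its lowest located minimum.

For the pentafluorophenyl member the barrier in the gas phase is 13.8 kcal/mol, for the 4-nitrophenyl member it is 16.6 kcal/mol, a gap of 2.8 kcal/mol with the pentafluorophenyl member as the lower.

In a conductor-like polarizable continuum model of acetonitrile one finds a barrier of 16.7 kcal/mol for the pentafluorophenyl member and of 21.5 kcal/mol for the 4-nitrophenyl member: the pentafluorophenyl member has the lower barrier, by 4.8 kcal/mol.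

The pentafluorophenyl member's barrier moves by +2.9 kcal/mol from the gas phase to the conductor-like model of acetonitrile, the 4-nitrophenyl member's by +4.9 kcal/mol; the gap, the 4-nitrophenyl member's barrier less the pentafluorophenyl member's, goes from +2.8 kcal/mol to +4.8 kcal/mol: a move of 2.0 kcal/mol.

Among 51 counted pairs that 49 reactions of the class form, a gap moves by 0.3 kcal/mol in the median where a barrier moves by 1.2 kcal/mol (sizes alone), and by 1.0 kcal/mol or less in eight pairs of ten; where the gap is called in the gas phase, in 17 pairs, the order holds in the conductor-like model of acetonitrile in 14, turns in none and is too close to call in 3; the class's count takes in this pair too.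

When a further pair of the class is taken up, what the gap is in the gas phase serves as the estimate in the conductor-like model of acetonitrile, and eight of ten stay within 1.0 kcal/mol of that; against a gap's 0.3 kcal/mol, a barrier's own median move is 1.2 kcal/mol: twice as much or more; what is counted is what the change of medium does to a pair's gap, not the error of the continuum model.

With 2.0 kcal/mol, the move of this pair's gap lies beyond the allowance of 1.0 kcal/mol; and the order stands: the lower barrier is the pentafluorophenyl member's in the gas phase and in the conductor-like model of acetonitrile.

How often such an estimate holds was counted on some computed cases of the class; for further cases it may hold less often.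

B3LYP-D3(BJ)/def2-SVP puts the gas-phase barriers too low: on the same geometries ωB97M-V/def2-TZVP gives 23.1 kcal/mol for the pentafluorophenyl member and 26.0 kcal/mol for the 4-nitrophenyl member.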